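I start at the reactant end, with two separate molecules and neither new bond in place. The step as drawn is `CS(=O)(=O)[N:7]=[N+:9]=[N-:3].CCO[C:2](C)=[CH2:6]>>CCO[C@@:2]1(C)[N:3]=[N:9][N:7](S(C)(=O)=O)[CH2:6]1`.

The step drawn here, read from left to right, is a 1,3-dipolar cycloaddition of an azide to an alkene.

I read the azide. N7 carries the methanesulfonyl group through sulfur. N7 is double-bonded to N9, and N9 is double-bonded to N3. N9 has the formal plus charge and N3 the formal minus charge. Now the alkene. C2 carries an ethoxy group and a methyl group. C6 is a methylene end, double-bonded to C2. At this end N7 and C6 share no bond, and N3 and C2 share none.

Now the product side. It holds a five-membered ring. Walking round it, I meet N7, N9, N3, C2 and C6. So N7-C6 forms and N3-C2 forms. C6-C2 drops to a single bond. N7-N9 drops to a single bond. N9-N3 is drawn double on both sides. The drawn product carries no formal charges. C2 there bears four different groups: ethoxy, methyl, N3 and C6.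

That settles the bookkeeping. I want energies and bonds along the path next. What follows is electronic energy at B3LYP-D3(BJ)/def2-SVP in the gas phase, with each barrier counted from the complex of the two partners, wherever nothing else is named. For the bonds, bond orders are Wiberg bond orders in the IAO basis.

I watch two pairs of atoms, N7 with C6 and N3 with C2. 4% of the way along the stretch of the path in which the bonds change, the electronic energy at B3LYP-D3(BJ)/def2-SVP in the gas phase lies 18.1 kcal/mol above the complex of the two partners; N7-C6 measures 2.47 Å (bond order 0.06), N3-C2 measures 2.61 Å (0.05).

I keep walking toward the top of the climb. Where does the transition state lie? The transition state comes at 38% of the stretch of the path in which the bonds change.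

How high does that saddle point stand? The calculation gives a barrier of 26.3 kcal/mol at B3LYP-D3(BJ)/def2-SVP in the gas phase, in electronic energy, above the complex of the two partners. Beside it stands a barrier of 29.6 kcal/mol at ωB97M-V/def2-TZVP//B3LYP-D3(BJ)/def2-SVP in the gas phase, in electronic energy, above the complex of the two partners.

Is this transition state early or late? Early or late is judged here by the bond orders: on average the two forming bonds have come 33% of their way at the transition state (early under 40%, late over 60%), which makes it early; the place on the way, in per cent of the stretch, is a second measure. The path has a single stage.

I pass the top and return to the same pairs, N7 with C6 and N3 with C2. 96% of the way along the stretch of the path in which the bonds change, the electronic energy at B3LYP-D3(BJ)/def2-SVP in the gas phase lies 5.9 kcal/mol below the complex of the two partners; N7-C6 measures 1.54 Å (bond order 0.92), N3-C2 measures 1.66 Å (0.83). From the point at 96% of that stretch the energy has 10.0 kcal/mol yet to fall to the minimum at the product end of the path. The calculation gives a reaction energy of -15.9 kcal/mol at B3LYP-D3(BJ)/def2-SVP in the gas phase, in electronic energy, between the minima at the two ends of the path. This step's reaction energy is better taken from ωB97M-V/def2-TZVP, which on the same geometries gives -23.8 kcal/mol.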